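Question: for the addition of `CC(=O)[C:4]#[N+:6][O-:2]` to `[CH2:7]=[CH:9]c1ccncc1`, what is meant by the barrier, and which numbers can rightly carry that name?

Answer. Two new bonds have to be made: C4-C7 forms and O2-C9 forms. Nothing is broken outright. In the drawn structures C4-N6 drops to a double bond, and C7-C9 drops to a single bond. The labelled equation is `CC(=O)[C:4]#[N+:6][O-:2].c1cc([CH:9]=[CH2:7])ccn1>>CC(=O)[C:4]1=[N:6][O:2][C@@H:9](c2ccncc2)[CH2:7]1`. C4 bears the acetyl group, C9 bears the pyridyl ring, and C7 is the methylene end of the vinyl group. The reacting atoms C4, N6, O2, C9 and C7 form a ring of five atoms at the transition state, and the product `CC(=O)C1=NO[C@@H](c2ccncc2)C1` keeps these atoms as a five-membered ring.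

There is one saddle point. How high does it lie, and how does the answer depend on the kind of energy and on the level of theory? A convention comes before any value: barriers are counted from the separated molecules; unless something else is named they are given in electronic energy, in the gas phase, at ωB97M-V/def2-TZVP//B3LYP-D3(BJ)/def2-SVP.

Under that convention the calculation finds a barrier of 8.1 kcal/mol in electronic energy above the separated molecules at ωB97M-V/def2-TZVP//B3LYP-D3(BJ)/def2-SVP in the gas phase.

Now the kind of energy, one rung at a time. With the vibrational ground state included, the saddle point shows a barrier of 8.8 kcal/mol in electronic energy with zero-point energy above the separated molecules at ωB97M-V/def2-TZVP//B3LYP-D3(BJ)/def2-SVP in the gas phase. For the thermal step, going from electronic energy to enthalpy at B3LYP-D3(BJ)/def2-SVP in the gas phase moves the barrier, counted from the separated molecules, by 0.3 kcal/mol, which counts as about the same. What does the free energy do? Here going from electronic energy to free energy (harmonic, 1 atm) at B3LYP-D3(BJ)/def2-SVP in the gas phase raises the barrier, counted from the separated molecules, by 12.9 kcal/mol, and the result is a barrier of 21.0 kcal/mol in free energy (harmonic, 1 atm) above the separated molecules at ωB97M-V/def2-TZVP//B3LYP-D3(BJ)/def2-SVP in the gas phase. With the other treatment of the low modes, going from electronic energy to free energy (low modes after Grimme, 1 atm) at B3LYP-D3(BJ)/def2-SVP in the gas phase raises the barrier, counted from the separated molecules, by 14.0 kcal/mol.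

The standard state of a free energy is the reference concentration or pressure at which every species is taken, and for dissolved species the usual choice is unit molarity in place of unit pressure. With the harmonic treatment at that reference the computed value is a barrier of 19.1 kcal/mol in free energy (harmonic, 1 M) above the separated molecules at ωB97M-V/def2-TZVP//B3LYP-D3(BJ)/def2-SVP in the gas phase.

Next the level of theory, on unchanged geometries. Side by side, the barrier in electronic energy above the separated molecules in the gas phase, always with the saddle point and the minima on both sides as optimised at B3LYP-D3(BJ)/def2-SVP, comes to 3.1 kcal/mol at B3LYP-D3(BJ)/def2-SVP, 1.8 kcal/mol at B3LYP-D3(BJ)/6-31G(d), 6.9 kcal/mol at M06-2X/6-31G(d), 9.9 kcal/mol at M06-2X/def2-TZVP and 8.1 kcal/mol at ωB97M-V/def2-TZVP. Each can be set against the level of the geometry itself. With the other small basis, in electronic energy in the gas phase, the change from B3LYP-D3(BJ)/def2-SVP to B3LYP-D3(BJ)/6-31G(d)//B3LYP-D3(BJ)/def2-SVP lowers the barrier, counted from the separated molecules, by 1.4 kcal/mol. With the other functional, in electronic energy in the gas phase, the change from B3LYP-D3(BJ)/def2-SVP to M06-2X/6-31G(d)//B3LYP-D3(BJ)/def2-SVP raises the barrier, counted from the separated molecules, by 3.8 kcal/mol. With that functional in the triple-zeta basis, in electronic energy in the gas phase, the change from B3LYP-D3(BJ)/def2-SVP to M06-2X/def2-TZVP//B3LYP-D3(BJ)/def2-SVP raises the barrier, counted from the separated molecules, by 6.7 kcal/mol.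

Which single number belongs beside a free energy quoted at unit molarity? The optimised saddle point then stands at a barrier of 20.2 kcal/mol in free energy (low modes after Grimme, 1 M) above the separated molecules at ωB97M-V/def2-TZVP//B3LYP-D3(BJ)/def2-SVP in the gas phase.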